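`CO[C:5](=O)[C@:3]1(C)[CH:4]=[CH:1][C:9](OC(F)(F)F)=[CH:8]1`

Two ends to read. C3 is a ring carbon with four carbon neighbours: it carries a methyl group and the methyl ester group, whose carbonyl carbon is C5. C8 stands next to C3, carries one hydrogen and is doubly bonded to C9. C9 carries the trifluoromethoxy group. The reaction as drawn is `CO[C:5](=O)[C@:3]1(C)[CH:4]=[CH:1][C:9](OC(F)(F)F)=[CH:8]1>>CO[C:5](=O)[C@@H:8]1[C:3](C)=[CH:4][CH:1]=[C:9]1OC(F)(F)F`.

I count the ring: C3, C4, C1, C9, C8, five carbons. The ester group sits on C3 on the left and on C8 on the right. C5-C8 forms. C5-C3 breaks. C3-C4 rises to a double bond, and C9-C1 rises to a double bond. C8-C9 drops to a single bond, and C1-C4 drops to a single bond. As drawn, from left to right, this step is a [1,5]-sigmatropic shift of an acyl group around a cyclopentadiene ring.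

Now the open questions. How high is the barrier for this shift? How far does that number differ from level to level? And where does the product lie against the reactant?

The saddle point and the minima on both sides were optimised at B3LYP-D3(BJ)/def2-SVP. Every other level is a single point on those structures. I read every energy as electronic energy at B3LYP-D3(BJ)/def2-SVP in the gas phase unless the sentence names something else, and every barrier as measured from the reactant at its lowest located minimum.

I start with the level of the geometry: the shift has a barrier above the reactant at its lowest located minimum, in electronic energy at B3LYP-D3(BJ)/def2-SVP in the gas phase that comes to 29.0 kcal/mol. Then I change the level, and the step has a barrier above the reactant at its lowest located minimum, in electronic energy at M06-2X/6-31G(d)//B3LYP-D3(BJ)/def2-SVP in the gas phase that comes to 30.0 kcal/mol. The third level gives the step a barrier above the reactant at its lowest located minimum, in electronic energy at PBE0-D3(BJ)/def2-TZVP//B3LYP-D3(BJ)/def2-SVP in the gas phase that comes to 28.7 kcal/mol.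

Now the product against the reactant, in the same order. The shift has a reaction energy between the reactant and the product, each at its lowest located minimum, in electronic energy at B3LYP-D3(BJ)/def2-SVP in the gas phase that comes to -3.4 kcal/mol. Then I note a reaction energy between the reactant and the product, each at its lowest located minimum, in electronic energy at M06-2X/6-31G(d)//B3LYP-D3(BJ)/def2-SVP in the gas phase that comes to -2.1 kcal/mol. The third entry is a reaction energy between the reactant and the product, each at its lowest located minimum, in electronic energy at PBE0-D3(BJ)/def2-TZVP//B3LYP-D3(BJ)/def2-SVP in the gas phase that comes to -2.7 kcal/mol.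

I return to the barrier and set each single point against the level of the geometry. I keep the order. In electronic energy in the gas phase, the change from B3LYP-D3(BJ)/def2-SVP to M06-2X/6-31G(d)//B3LYP-D3(BJ)/def2-SVP moves the barrier, counted from the reactant at its lowest located minimum, by 1.0 kcal/mol, which counts as about the same. I finish with the third level: in electronic energy in the gas phase, the change from B3LYP-D3(BJ)/def2-SVP to PBE0-D3(BJ)/def2-TZVP//B3LYP-D3(BJ)/def2-SVP moves the barrier, counted from the reactant at its lowest located minimum, by 0.3 kcal/mol, which counts as about the same.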